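Student: When someone quotes the barrier for this cycloaddition, which number do they mean?

Tutor: Look at the drawn structures before any number. In `c1ccc([N+:4](=[CH2:2])[O-:8])cc1` the nitrogen N4 carries a phenyl ring, a formally negative oxygen O8 and a plain methylene end, C2. In `N#C[C:9](C#N)=[CH2:6]` both cyano groups sit on C9, while C6 is an unsubstituted methylene. The new bonds are C2-C6 and O8-C9, and the five reacting atoms form a ring at the transition state. The product `N#CC1(C#N)CCN(c2ccccc2)O1` holds the oxygen next to the carbon with both cyano groups.

From the structures alone, the forecaster reasoned that the two cyano groups would leave the alkene short of electrons. It reasoned that the partner with phenyl on nitrogen should offer a good orbital match. The cyano groups were also expected to steady the charge developing at C9, so a barrier below that of a plain alkene was expected. For the reaction energy, the forecaster argued that trading two pi bonds for two sigma bonds should release energy, and it thought that the lost conjugation would damp this somewhat.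

Now the convention: barriers are counted from the separated molecules; unless something else is named they are given in electronic energy, in the gas phase, at ωB97M-V/def2-TZVP//B3LYP-D3(BJ)/def2-SVP. For the saddle point the calculation gives a barrier of 1.5 kcal/mol in electronic energy above the separated molecules at ωB97M-V/def2-TZVP//B3LYP-D3(BJ)/def2-SVP in the gas phase. On the height of that climb, the blind forecast of 12.0 kcal/mol for the barrier in electronic energy above the separated molecules at ωB97M-V/def2-TZVP//B3LYP-D3(BJ)/def2-SVP in the gas phase came out 10.5 kcal/mol too high. The whole step comes with a reaction energy of -32.5 kcal/mol in electronic energy between the separate, relaxed molecules of the two sides at ωB97M-V/def2-TZVP//B3LYP-D3(BJ)/def2-SVP in the gas phase. The blind forecast of -30.0 kcal/mol for the reaction energy in electronic energy between the separate, relaxed molecules of the two sides at ωB97M-V/def2-TZVP//B3LYP-D3(BJ)/def2-SVP in the gas phase came out 2.5 kcal/mol too high.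

Next, change the kind of energy and keep the same zero. With vibrations at their lowest level included, one finds a barrier of 2.9 kcal/mol in electronic energy with zero-point energy above the separated molecules at ωB97M-V/def2-TZVP//B3LYP-D3(BJ)/def2-SVP in the gas phase. Thermal terms lead to a barrier of 2.5 kcal/mol in enthalpy above the separated molecules at ωB97M-V/def2-TZVP//B3LYP-D3(BJ)/def2-SVP in the gas phase. The free energy of activation is the free energy of the transition state minus that of the chosen starting point, and it is the quantity that enters a rate expression. Here it appears as a barrier of 15.3 kcal/mol in free energy (harmonic, 1 atm) above the separated molecules at ωB97M-V/def2-TZVP//B3LYP-D3(BJ)/def2-SVP in the gas phase. Treating the softest vibrations differently yields a barrier of 16.2 kcal/mol in free energy (low modes after Grimme, 1 atm) above the separated molecules at ωB97M-V/def2-TZVP//B3LYP-D3(BJ)/def2-SVP in the gas phase. Changing the standard state as well leaves a barrier of 14.4 kcal/mol in free energy (low modes after Grimme, 1 M) above the separated molecules at ωB97M-V/def2-TZVP//B3LYP-D3(BJ)/def2-SVP in the gas phase.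

What remains is the question from where the count starts. The same saddle point also has a barrier of 8.4 kcal/mol in electronic energy above the complex of the two partners at ωB97M-V/def2-TZVP//B3LYP-D3(BJ)/def2-SVP in the gas phase.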